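In the open-chain reactant `C/[N:3]=[C:5](C)/[C:6](N)=[CH:1]\C` four reacting atoms stand in a row: N3, C5, C6 and C1. N3 carries a methyl group and is drawn with a double bond to C5, which itself bears a methyl group. C6 holds the amino group and is drawn with a double bond to C1, the chain end, which carries one hydrogen and a methyl group. In the product `C[N:3]1[C:5](C)=[C:6](N)[CH:1]1C` the same four atoms make up a ring. Reading one drawing against the other gives the bookkeeping. C1-N3 forms. C6-C1 drops to a single bond. C6-C5 rises to a double bond. C5-N3 drops to a single bond. No bond is broken outright, and the reacting atoms form a ring of four at the transition state.

What would one expect from these structures alone? The forecaster reasoned that the closure is a single motion of the pi electrons coupled to twists of the two chain ends, so that the path should run without an intermediate. The forecaster judged that the amino and methyl groups would ease the reorganisation of the double bonds only slightly. It reasoned that a small ring made at the cost of conjugation should lie above the open chain in energy. From this the forecaster inferred that the climb would be demanding, and that the transition state should lie toward the product side.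

A word on conventions comes before any number: bond orders are Wiberg bond orders in the IAO basis, and unless something else is named, an energy here is an electronic energy at B3LYP-D3(BJ)/def2-SVP in the gas phase, and a barrier is counted from the minimum at the reactant end of the path.

The path can now be followed from the reactant end, and the quantity to watch is the separation of the two chain ends. The calculation shows that at 5% of the stretch of the path in which the bonds change the electronic energy at B3LYP-D3(BJ)/def2-SVP in the gas phase is 24.6 kcal/mol above the minimum at the reactant end of the path, with C1-N3 at 2.47 Å (bond order 0.13). On the course of the path as a whole, the blind forecast that the path would run in one stage holds: the path runs in one stage.

The next thing to look for is the top of the profile and how far the new bond has come there. According to the calculation, at 55% of the stretch of the path in which the bonds change the electronic energy at B3LYP-D3(BJ)/def2-SVP in the gas phase is 45.7 kcal/mol above the minimum at the reactant end of the path, with C1-N3 at 2.07 Å (bond order 0.55). On the location of this saddle point, the blind forecast that the transition state would be late does not hold: judged by how far the bond changes have come, the transition state is central.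

The height of the climb is the next question. The calculation gives a 45.7 kcal/mol barrier in electronic energy above the minimum at the reactant end of the path at B3LYP-D3(BJ)/def2-SVP in the gas phase. A single-point evaluation on the same geometries gives a 47.1 kcal/mol barrier in electronic energy above the minimum at the reactant end of the path at ωB97M-V/def2-TZVP//B3LYP-D3(BJ)/def2-SVP in the gas phase. Regarding the height, the blind forecast of 38.0 kcal/mol for the barrier in electronic energy above the minimum at the reactant end of the path at B3LYP-D3(BJ)/def2-SVP in the gas phase came out 7.7 kcal/mol too low.

What remains is the product end of the stretch, where the ring bond between the former chain ends is the feature to inspect. The calculation finds that at 97% of the stretch of the path in which the bonds change the electronic energy at B3LYP-D3(BJ)/def2-SVP in the gas phase is 27.1 kcal/mol above the minimum at the reactant end of the path, with C1-N3 at 1.63 Å (bond order 0.89).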